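Begin with the bonds that form and break in this step: `[CoH:3]<-1(<-[C-]#[O+])(<-[C-]#[O+])(<-[P:4](C)(c2ccccc2)C)<-[CH:5](=[CH2:1]1)C[C@@H]1C[C@]2(C(C=CC([C@@H]2C)=O)=CC1=O)C>>[Co:3](<-[C-]#[O+])([C@H:5]([CH3:1])C[C@H]1C(C=C2[C@@](C1)(C)[C@H](C(C=C2)=O)C)=O)(<-[C-]#[O+])<-[P:4](c1ccccc1)(C)C`. C1-H3 forms while Co3-H3 and Co3-C1 turn into an agostic contact. The step is a hydride shift from cobalt to the end carbon of a bound alkene.

Now read the metal. What sits on Co3? In the starting complex Co3 bears dimethylphenylphosphine and two carbon monoxide ligands. You also find H3 on Co3, and the alkene C5-C1 held side-on. Its C5 carries a methylene link to two fused six-membered rings, each with a ketone. A neural network potential named OrbMol v2 gave both geometries and energies; OrbMol v2 was fitted to ωB97M-V/def2-TZVPD, and a small network taught at this level on like steps corrected both geometries and energies.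

What does the drawing leave open? Take the spin first: which state did the path use? The complex was computed as a singlet throughout. How many ligand arrangements entered the path? One arrangement of the ligands was computed. And what about the ketones and the ring alkenes? No other reactive group of the molecule was examined. Now look at the end form, where Co3 holds C5 as an alkyl group and C1 has become a methyl group. What links the metal to that methyl group? At the end H3 and C1 are held by Co3 in an agostic contact that is not drawn. Where does P4 go? On Co3, P4 starts opposite H3, and at the end it stands beside H3. How does the alkene sit against the metal hydride? The alkene starts turned across the bond from Co3 to H3 and has not fully lined up at the saddle point.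

Now take the shape at the three points, and follow H3 on its way across. In the reactant form Co3-H3 is 1.46 Å, at the saddle point 1.50 Å, in the product form 1.75 Å, while C1-H3 is 1.62 Å in the transition state and 1.17 Å in the product form. How does the metal keep hold of the end carbon? Co3-C1 measures 2.11 Å at the saddle, against 2.05 Å in the reactant form and 2.21 Å in the product form. What happens to the alkene bond? C5-C1 passes from 1.40 Å through 1.41 Å at the saddle to 1.50 Å. And the other alkene carbon? At the saddle point Co3-C5 is 2.07 Å, in the product form 1.96 Å. What does the phosphine do? At the transition state Co3-P4 is 2.18 Å; it is 2.22 Å in the reactant form and 2.17 Å in the product form. And the angle at the metal? At the saddle point the angle C5-Co3-H3 comes to 86°.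

Turn to the energies. Barriers are counted from the starting form, in gas-phase electronic energy. You face a climb of 7.9 kcal/mol to the saddle point. The path began from a single starting conformer. The end lies 2.6 kcal/mol above the start, and the profile holds a return barrier of 5.3 kcal/mol. Add one last note to your page. Zero-point energy is left out of the electronic energies, and a hydrogen moves in this step.

The calculation did not choose which carbon ends on cobalt; the drawing set it.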